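Look at the drawing and start with the groups: two pyridine rings share one alkene carbon, and an azide group sits on the methylene next to the other alkene carbon: `c1cc([C:3](c2ccncc2)=[CH:7][CH2:2][N:4]=[N+:9]=[N-:1])ccn1>>c1cc([C:3](c2ccncc2)([N:1]=[N+:9]=[N-:4])[CH:7]=[CH2:2])ccn1`. The step drawn here, read from left to right, is a [3,3]-sigmatropic shift of an allylic azide (Winstein rearrangement). What do you see at C3 in the reactant? You see both pyridine rings, each joined through the ring carbon opposite its nitrogen, and a double bond to C7. C7 carries one hydrogen and is bonded to C2. C2 carries two hydrogens and N4, the inner nitrogen of the azide chain N4, N9, N1. N9 has the positive formal charge, and N1, at the open end, has the negative one. Which bonds change? N1-C3 forms and N4-C2 breaks. C2-C7 rises to a double bond, and C7-C3 drops to a single bond. And what does the product look like at those atoms? C3 now holds four groups: the two pyridine rings, N1 and C7. C7 and C2 make up a vinyl group, with C2 as a methylene end. In the azide chain, N1 is now the nitrogen on carbon, and N4, at the open end, carries the negative formal charge. The structures are the gas-phase ones throughout, and a solvent model is laid on them in single-point calculations; one level serves throughout, B3LYP-D3(BJ)/def2-SVP, and the energies are electronic; the zero of every barrier is the reactant at its lowest located minimum. The barrier of this step is 26.6 kcal/mol in the gas phase, 26.2 kcal/mol in a conductor-like polarizable continuum model of toluene; that makes a shift of -0.4 kcal/mol. In the class as counted, 140 steps, the shifts centre on a median of -0.9 kcal/mol, with eight of ten inside -1.4 kcal/mol to -0.4 kcal/mol; this step is one of the counted; it lies at the upper edge of that span. If a further step of this class is in question, the estimate of the barrier in the conductor-like model of toluene is the value in the gas phase less 0.9 kcal/mol, in most cases within 0.5 kcal/mol (so far does the span reach from its median); the margin speaks of the shift alone and leaves open whether the continuum model is right; the margin of this class is larger than half of its median shift (0.5 kcal/mol against 0.9 kcal/mol): in eight of ten counted steps the barrier shifts the same way, by -1.4 kcal/mol at one end and -0.4 kcal/mol at the other. Carried out on this step, the rule gives 26.6 kcal/mol less 0.9 kcal/mol, that is 25.7 kcal/mol; the calculation in the conductor-like model of toluene gives 26.2 kcal/mol, a distance of 0.5 kcal/mol, inside the margin; the barrier in the gas phase, left as it is, lies 0.4 kcal/mol from the value computed in the conductor-like model of toluene: nearer than the rule's estimate.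

How often such an estimate holds was counted on some computed cases of the class; for further cases it may hold less often.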